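`FC(F)(F)[C:4]#[N+:7][O-:3].CCN(C)[C:8]#[N:5]`

The ring of atoms in which the bonds change has five members at the saddle point: C4, N7 and O3 from one molecule, C8 and N5 from the other, in the reaction `FC(F)(F)[C:4]#[N+:7][O-:3].CCN(C)[C:8]#[N:5]>>CCN(C)[c:8]1[o:3][n:7][c:4](C(F)(F)F)[n:5]1`. The step drawn here, read from left to right, is a 1,3-dipolar cycloaddition of a nitrile oxide to a nitrile. The three-atom component is `FC(F)(F)[C:4]#[N+:7][O-:3]`. Its chain runs from C4 through N7 to O3: C4 is joined to N7 by a triple bond and N7 to O3 by a single bond, with the formal positive charge on N7 and the formal negative charge on O3. Beyond the chain, C4 bears a trifluoromethyl group as its one substituent. The two-atom component is `CCN(C)[C:8]#[N:5]`, in which C8 and N5 are joined by a triple bond. N5 is a terminal nitrogen with no substituent. C8 bears an amino nitrogen, and that nitrogen carries an ethyl group and a methyl group and no hydrogen. Neither molecule contains a ring as drawn. Two bonds form: C4-N5 joins the carbon end of the chain to the nitrile nitrogen, and O3-C8 joins the oxygen end of the chain to the nitrile carbon. C4-N7 and N5-C8, triple bonds in the drawn reactants, become bonds of the new ring. The product `CCN(C)[c:8]1[n:5][c:4](C(F)(F)F)[n:7][o:3]1` is an oxadiazole, a five-membered ring closed by the two new bonds and free of formal charges, with the trifluoromethyl group on C4 and the amino group on C8. Counted from the separated molecules; in this class two molecules meet at the saddle point; all at B3LYP-D3(BJ)/def2-SVP in the gas phase, the geometries and harmonic frequencies too. Added here is the change in zero-point energy, the energy that a molecule's vibrations keep even at absolute zero. 6.7 kcal/mol in electronic energy, 7.0 kcal/mol with zero-point energy: a correction of +0.3 kcal/mol. 56 reactions of the class are counted: their median correction is +0.7 kcal/mol, and four of five run from +0.4 kcal/mol to +1.2 kcal/mol. For a further reaction of the class: its electronic barrier plus 0.7 kcal/mol, margin 0.5 kcal/mol: enough in at least four of five counted reactions. This reaction's own sum, 7.4 kcal/mol, misses the computed 7.0 kcal/mol by 0.4 kcal/mol: inside the margin.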